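Which bonds have to be made and broken in `COC[C:9]#[N+:8][N-:7][C:4](c1ccccc1)=[O:1]>>COC[c:9]1[n:8][n:7][c:4](-c2ccccc2)[o:1]1`?

The step drawn here, read from left to right, is a ring closure of an N-acyl nitrile imine to a 1,3,4-oxadiazole.

The new bond is C9-O1, which joins the carbonyl oxygen to the carbon at the other end of the nitrile imine unit. Nothing leaves the molecule, and the reactant and the product are isomers.

What stands at the reacting atoms in the reactant? C9 is triply bonded to N8 and carries a methoxymethyl group. N8 bears a formal positive charge and is bonded to N7, which bears a formal negative charge. N7 is bonded to the acyl carbon C4, and C4 carries a phenyl group and a double bond to O1.

What becomes of the other bonds as drawn? C4-O1 drops to a single bond, and N7-C4 rises to a double bond. C9-N8 is triple in the reactant and double in a Kekulé drawing of the product.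

What does the product look like? It bears no formal charges, and O1 bridges C9 and C4 in a five-membered ring whose other members are N8 and N7.

The structures are the gas-phase ones throughout, and a solvent model is laid on them in single-point calculations; every barrier here is an electronic energy at B3LYP-D3(BJ)/def2-SVP; the zero of every barrier is the reactant at its lowest located minimum.

For this step a barrier of 7.0 kcal/mol in the gas phase stands beside one of 7.1 kcal/mol in a conductor-like polarizable continuum model of toluene; the shift with the change of medium is +0.1 kcal/mol.

Taking the 134 counted steps of the class together, the shift of the barrier has +0.8 kcal/mol as its median and +0.3 kcal/mol to +1.0 kcal/mol as the span of eight in ten; this step belongs to those counted and lies below that span.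

Should a further step of the class come up, add 0.8 kcal/mol to the value in the gas phase, and the result estimates that step's barrier in the conductor-like model of toluene, the margin being 0.5 kcal/mol, the farthest that the span runs from its median; the margin is as wide as the shift scatters in the class and says nothing of a model's accuracy; the margin of this class is larger than half of its median shift (0.5 kcal/mol against 0.8 kcal/mol): in eight of ten counted steps the barrier shifts the same way, by +0.3 kcal/mol at one end and +1.0 kcal/mol at the other.

Carried out on this step, the rule gives 7.0 kcal/mol plus 0.8 kcal/mol, that is 7.8 kcal/mol; the calculation in the conductor-like model of toluene gives 7.1 kcal/mol, a distance of 0.7 kcal/mol, outside the margin; had nothing been added, only 0.1 kcal/mol would lie between the two: this step is served better without the rule.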